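Two bonds have to break in `CO[C:3]1=[CH:9][C@H:4](C)[N:8]=[N:6][CH2:1]1>>CO[C:3](/[CH:9]=[CH:4]/C)=[CH2:1].[N:8]#[N:6]`: C4-N8 and C1-N6. C4-C9 rises to a double bond, C3-C1 rises to a double bond and C9-C3 drops to a single bond, while N6-N8 becomes the triple bond of the departing dinitrogen. The ring as drawn has six members. The methoxy group stands on C3 and the methyl group on C4.

As drawn, from left to right, this step is a retro-Diels-Alder loss of dinitrogen from a 3,6-dihydropyridazine to a diene.

So one saddle point to think about, and for my own later use the open questions are these. How high is its barrier? Which number do I mean when I write "the barrier"? What happens to that number when I change the kind of energy, the method used on the fixed geometries, or the surrounding medium? And where does the step end up?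

The level is ωB97M-V/def2-TZVP//B3LYP-D3(BJ)/def2-SVP in the gas phase and the energies are given in electronic energy, unless something else is named; a barrier is counted from the reactant at its lowest located minimum. For the step as drawn the calculation finds a barrier in electronic energy above the reactant at its lowest located minimum at ωB97M-V/def2-TZVP//B3LYP-D3(BJ)/def2-SVP in the gas phase that comes to 16.0 kcal/mol.

Now up the ladder of energy kinds, one rung at a time. The next rung brings a barrier in electronic energy with zero-point energy above the reactant at its lowest located minimum at ωB97M-V/def2-TZVP//B3LYP-D3(BJ)/def2-SVP in the gas phase that comes to 14.0 kcal/mol. Above it the step has a barrier in enthalpy above the reactant at its lowest located minimum at ωB97M-V/def2-TZVP//B3LYP-D3(BJ)/def2-SVP in the gas phase that comes to 14.2 kcal/mol.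

The free energy of activation is the free energy of the saddle point minus that of the reactant, with the thermal and vibrational contributions at a chosen temperature and standard state included.

The step carries a barrier in free energy (harmonic, 1 atm) above the reactant at its lowest located minimum at ωB97M-V/def2-TZVP//B3LYP-D3(BJ)/def2-SVP in the gas phase that comes to 13.6 kcal/mol. With the low modes handled differently the figure is a barrier in free energy (low modes after Grimme, 1 atm) above the reactant at its lowest located minimum at ωB97M-V/def2-TZVP//B3LYP-D3(BJ)/def2-SVP in the gas phase that comes to 13.7 kcal/mol. The other standard state brings a barrier in free energy (harmonic, 1 M) above the reactant at its lowest located minimum at ωB97M-V/def2-TZVP//B3LYP-D3(BJ)/def2-SVP in the gas phase that comes to 13.6 kcal/mol and a barrier in free energy (low modes after Grimme, 1 M) above the reactant at its lowest located minimum at ωB97M-V/def2-TZVP//B3LYP-D3(BJ)/def2-SVP in the gas phase that comes to 13.7 kcal/mol.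

The same walk can be noted as shifts. Going from electronic energy to electronic energy with zero-point energy at B3LYP-D3(BJ)/def2-SVP in the gas phase lowers the barrier, counted from the reactant at its lowest located minimum, by 2.0 kcal/mol, and going from electronic energy to enthalpy at B3LYP-D3(BJ)/def2-SVP in the gas phase lowers the barrier, counted from the reactant at its lowest located minimum, by 1.7 kcal/mol. Going from electronic energy to free energy (harmonic, 1 atm) at B3LYP-D3(BJ)/def2-SVP in the gas phase lowers the barrier, counted from the reactant at its lowest located minimum, by 2.3 kcal/mol.

What about the method, with the structures held fixed? On the geometries optimised at B3LYP-D3(BJ)/def2-SVP, the saddle point's and those of the minima on both sides, the barrier in electronic energy above the reactant at its lowest located minimum in the gas phase comes to 12.6 kcal/mol at B3LYP-D3(BJ)/def2-SVP, 15.1 kcal/mol at M06-2X/6-311+G(d,p), 16.3 kcal/mol at PBE0-D3(BJ)/def2-SVP, 18.1 kcal/mol at ωB97X-D/def2-SVP and 16.0 kcal/mol at ωB97M-V/def2-TZVP. Each of these can also be set against the method that made the geometries. Going from B3LYP-D3(BJ)/def2-SVP to M06-2X/6-311+G(d,p)//B3LYP-D3(BJ)/def2-SVP, in electronic energy in the gas phase, raises the barrier, counted from the reactant at its lowest located minimum, by 2.4 kcal/mol. Going from B3LYP-D3(BJ)/def2-SVP to PBE0-D3(BJ)/def2-SVP//B3LYP-D3(BJ)/def2-SVP, in electronic energy in the gas phase, raises the barrier, counted from the reactant at its lowest located minimum, by 3.7 kcal/mol. Going from B3LYP-D3(BJ)/def2-SVP to ωB97X-D/def2-SVP//B3LYP-D3(BJ)/def2-SVP, in electronic energy in the gas phase, raises the barrier, counted from the reactant at its lowest located minimum, by 5.4 kcal/mol.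

Last, the surroundings, with two continuum solvents and two models of each. Going from the gas phase to a conductor-like polarizable continuum model of toluene at B3LYP-D3(BJ)/def2-SVP, in electronic energy, moves the barrier, counted from the reactant at its lowest located minimum, by 0.7 kcal/mol, which counts as about the same, and going from the gas phase to the SMD (solvation model based on density) continuum model of toluene at B3LYP-D3(BJ)/def2-SVP, in electronic energy, raises the barrier, counted from the reactant at its lowest located minimum, by 1.1 kcal/mol. Going from the gas phase to a conductor-like polarizable continuum model of acetonitrile at B3LYP-D3(BJ)/def2-SVP, in electronic energy, raises the barrier, counted from the reactant at its lowest located minimum, by 1.2 kcal/mol, and going from the gas phase to the SMD (solvation model based on density) continuum model of acetonitrile at B3LYP-D3(BJ)/def2-SVP, in electronic energy, raises the barrier, counted from the reactant at its lowest located minimum, by 1.8 kcal/mol.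

The path ends at the diene `C=C(/C=C/C)OC` and `N#N`. The step comes out with a -37.3 kcal/mol reaction energy in electronic energy between the minima at the two ends of the path at B3LYP-D3(BJ)/def2-SVP in the gas phase and a -41.2 kcal/mol reaction energy in electronic energy between the minima at the two ends of the path at ωB97M-V/def2-TZVP//B3LYP-D3(BJ)/def2-SVP in the gas phase.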